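Which groups sit on or next to the reacting atoms of `C[N-:6][N+:8]#[C:3]C(F)(F)F.Clc1ccccc1C[C:4]#[CH:2]>>C[n:6]1[n:8][c:3](C(F)(F)F)[c:4](Cc2ccccc2Cl)[cH:2]1`? In `C[N-:6][N+:8]#[C:3]C(F)(F)F` a methyl group sits on N6 and a trifluoromethyl group on C3. In `[CH:2]#[C:4]Cc1ccccc1Cl` the terminal carbon C2 bears a hydrogen, and C4 bears a methylene group. That methylene group links to a benzene ring, and chlorine stands on the ring carbon next to the point of attachment.

As drawn, from left to right, this step is a 1,3-dipolar cycloaddition of a nitrile imine to an alkyne.

How are the reacting atoms joined in each molecule as drawn? N6, N8 and C3 form a chain of three atoms. N6 carries a formal negative charge, N8 carries a formal positive charge, and N8 is joined to C3 by a triple bond. C4 and C2 are the two carbons of the alkyne, also joined by a triple bond.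

Which new bonds link the two molecules? Two bonds form: C3-C4 and N6-C2. The carbon with the trifluoromethyl group thus meets the alkyne carbon with the methylene group, and the methylated nitrogen meets the alkyne carbon with the hydrogen.

What is new in the product? `C[n:6]1[cH:2][c:4](Cc2ccccc2Cl)[c:3](C(F)(F)F)[n:8]1` has a ring of five atoms, closed by these two bonds and holding two adjacent nitrogens and three carbons. It is drawn with no formal charge. In this ring the trifluoromethyl and methylene groups stand on neighbouring carbons, and C2, with its hydrogen, lies between C4 and the methylated N6.

Electronic energies in the gas phase, barriers from the separated molecules; both levels on geometries from B3LYP-D3(BJ)/def2-SVP. At B3LYP-D3(BJ)/def2-SVP this step's barrier is 4.4 kcal/mol, at B3LYP-D3(BJ)/def2-TZVP 9.0 kcal/mol: a move by +4.6 kcal/mol. Of its class 112 steps are computed alike: for them that move has a median of +2.5 kcal/mol, and eight of ten lie between +2.0 kcal/mol and +3.6 kcal/mol: this step lies over the upper end of that span. The barrier at B3LYP-D3(BJ)/def2-TZVP of a next step computed alike is estimated by its barrier at B3LYP-D3(BJ)/def2-SVP with the class's median added, give or take 1.1 kcal/mol: eight of ten or more of the counted steps lay inside. With nothing added this step's barriers at B3LYP-D3(BJ)/def2-SVP and at B3LYP-D3(BJ)/def2-TZVP lie 4.6 kcal/mol apart; the sum with the median, 6.9 kcal/mol, is 2.1 kcal/mol off, outside the allowance. This step does not belong to the 112 steps counted.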